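Let us look at what stands on the board: `Fc1ccccc1[C:1]#[N+:9][S-:8].C[C:7]#[C:3]C=O>>C[c:7]1[s:8][n:9][c:1](-c2ccccc2F)[c:3]1C=O`. C1 carries a phenyl ring with a fluorine on the carbon next to the point of attachment. C1 is triply bonded to N9, which bears the formal plus charge, and S8 sits at the end of the chain with the formal minus charge. In the other molecule, C7 carries a methyl group, C3 carries an aldehyde group, and these two carbons share a triple bond. On the right of the arrow, C1-C3 and S8-C7 are new bonds. The product has a five-membered ring with sulfur and nitrogen as neighbours, and the methyl, aldehyde and fluorophenyl groups all sit on that ring.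

As drawn, from left to right, this step is a 1,3-dipolar cycloaddition of a nitrile sulfide to an alkyne.

We have the saddle point and the minima on both sides as optimised at B3LYP-D3(BJ)/def2-SVP, and every other level we write down is a single point on those geometries. So we have three questions for the board. How high is the barrier at each of these levels? What does each level give for the reaction energy? And how far does each barrier lie from the one at the geometry's own level?

Energies are given in electronic energy at B3LYP-D3(BJ)/def2-SVP in the gas phase, unless something else is named, and a barrier is counted from the separated molecules.

We arrange the levels in three lines, by their names. The first line opens with a 4.0 kcal/mol barrier in electronic energy above the separated molecules at B3LYP-D3(BJ)/def2-SVP in the gas phase. Beside it we write a 5.9 kcal/mol barrier in electronic energy above the separated molecules at B3LYP-D3(BJ)/def2-TZVP//B3LYP-D3(BJ)/def2-SVP in the gas phase. The second line opens with an 8.1 kcal/mol barrier in electronic energy above the separated molecules at M06-2X/6-31G(d)//B3LYP-D3(BJ)/def2-SVP in the gas phase. That line continues with an 8.0 kcal/mol barrier in electronic energy above the separated molecules at M06-2X/6-311+G(d,p)//B3LYP-D3(BJ)/def2-SVP in the gas phase. It closes with a 9.0 kcal/mol barrier in electronic energy above the separated molecules at M06-2X/def2-TZVP//B3LYP-D3(BJ)/def2-SVP in the gas phase. The third line carries a 9.3 kcal/mol barrier in electronic energy above the separated molecules at ωB97X-D/6-311+G(d,p)//B3LYP-D3(BJ)/def2-SVP in the gas phase.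

Now the reaction energies, on the same three lines. The first line holds a -81.8 kcal/mol reaction energy in electronic energy between the separate, relaxed molecules of the two sides at B3LYP-D3(BJ)/def2-SVP in the gas phase and a -78.5 kcal/mol reaction energy in electronic energy between the separate, relaxed molecules of the two sides at B3LYP-D3(BJ)/def2-TZVP//B3LYP-D3(BJ)/def2-SVP in the gas phase. The second line holds a -85.5 kcal/mol reaction energy in electronic energy between the separate, relaxed molecules of the two sides at M06-2X/6-31G(d)//B3LYP-D3(BJ)/def2-SVP in the gas phase, a -82.4 kcal/mol reaction energy in electronic energy between the separate, relaxed molecules of the two sides at M06-2X/6-311+G(d,p)//B3LYP-D3(BJ)/def2-SVP in the gas phase and a -82.5 kcal/mol reaction energy in electronic energy between the separate, relaxed molecules of the two sides at M06-2X/def2-TZVP//B3LYP-D3(BJ)/def2-SVP in the gas phase. The third line holds a -84.6 kcal/mol reaction energy in electronic energy between the separate, relaxed molecules of the two sides at ωB97X-D/6-311+G(d,p)//B3LYP-D3(BJ)/def2-SVP in the gas phase.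

Now we return to the barriers and set each one against the geometry's own level, line by line. On the first line, in electronic energy in the gas phase, the change from B3LYP-D3(BJ)/def2-SVP to B3LYP-D3(BJ)/def2-TZVP//B3LYP-D3(BJ)/def2-SVP raises the barrier, counted from the separated molecules, by 1.9 kcal/mol. On the second line, in electronic energy in the gas phase, the change from B3LYP-D3(BJ)/def2-SVP to M06-2X/6-31G(d)//B3LYP-D3(BJ)/def2-SVP raises the barrier, counted from the separated molecules, by 4.1 kcal/mol. For its next entry, in electronic energy in the gas phase, the change from B3LYP-D3(BJ)/def2-SVP to M06-2X/6-311+G(d,p)//B3LYP-D3(BJ)/def2-SVP raises the barrier, counted from the separated molecules, by 4.0 kcal/mol. For its closing entry, in electronic energy in the gas phase, the change from B3LYP-D3(BJ)/def2-SVP to M06-2X/def2-TZVP//B3LYP-D3(BJ)/def2-SVP raises the barrier, counted from the separated molecules, by 4.9 kcal/mol. On the third line, in electronic energy in the gas phase, the change from B3LYP-D3(BJ)/def2-SVP to ωB97X-D/6-311+G(d,p)//B3LYP-D3(BJ)/def2-SVP raises the barrier, counted from the separated molecules, by 5.3 kcal/mol.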